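`C[C:8]#[N+:5][S-:9].O=C/[CH:3]=[CH:6]/c1ccco1>>C[C:8]1=[N:5][S:9][C@@H:6](c2ccco2)[C@@H:3]1C=O`

`N#CC[C:8]#[N+:5][S-:9].O=C/[CH:3]=[CH:6]/c1ccco1>>N#CC[C:8]1=[N:5][S:9][C@@H:6](c2ccco2)[C@@H:3]1C=O`

The two reactions shown share their class: either one, taken from left to right as drawn, is a 1,3-dipolar cycloaddition of a nitrile sulfide to an alkene.

The methyl member and the cyanomethyl member share the alkene on the left-hand side: its double bond C3-C6 carries an aldehyde group on C3 and a furan ring on C6. Its partner on the left-hand side is a nitrile sulfide, the chain C8, N5, S9, with a triple bond C8-N5, a positive formal charge on N5 and a negative formal charge on S9. The right-hand side of each reaction is one molecule, built on a five-membered ring that holds one nitrogen, one sulfur and three carbons. The atoms of this ring, in sequence, are C8, N5, S9, C6 and C3, and C3 closes back onto C8. In both members two bonds form: C8-C3 and S9-C6. C3-C6 drops to a single bond, and C8-N5, a triple bond on the left-hand side, is a double bond on the right-hand side. The formal charges on N5 and S9 are absent from the right-hand side.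

The one group that is changed stands on C8: a methyl group in the methyl member, a cyanomethyl group in the cyanomethyl member. On the left-hand side it is attached to the carbon end of the nitrile sulfide, and on the right-hand side to the ring carbon that bears the double bond to N5. On each side it sits directly on an atom whose bonds change. Within the cyanomethyl group, a methylene carbon is bonded to C8, and the cyano group stands on that methylene carbon, one atom removed from C8.

Which member has the lower, that is the more negative, reaction energy is said only for differences above 1.0 kcal/mol; only the level changes; the reaction energies stay electronic and in the gas phase; right-hand side less left-hand side, taken between the separate, relaxed molecules of the two sides: that is either member's reaction energy; at neither level is a structure relaxed again: reactants and products stand as optimised at B3LYP-D3(BJ)/def2-SVP. At B3LYP-D3(BJ)/def2-SVP the methyl member shows a reaction energy of -31.9 kcal/mol, the cyanomethyl member one of -40.6 kcal/mol; the two differ by 8.7 kcal/mol, with the cyanomethyl member the lower. Taken at B3LYP-D3(BJ)/def2-TZVP, the reaction energy is -28.5 kcal/mol in the methyl member's case and -36.7 kcal/mol in the cyanomethyl member's: a difference of 8.2 kcal/mol, and the cyanomethyl member lies lower. The difference, the cyanomethyl member's reaction energy less the methyl member's, is what a formal exchange would cost or give: the cyanomethyl member's reaction forwards together with the methyl member's backwards. From B3LYP-D3(BJ)/def2-SVP to B3LYP-D3(BJ)/def2-TZVP, +3.4 kcal/mol is the shift of the methyl member's reaction energy and +3.9 kcal/mol that of the cyanomethyl member's; with its sign, the difference is -8.7 kcal/mol before and -8.2 kcal/mol after the change, 0.5 kcal/mol apart. For this class the count runs over 1,131 pairs, which draw on 621 reactions: one reaction energy shifts by 3.6 kcal/mol and a pair's difference by 0.5 kcal/mol (median sizes); in eight pairs out of ten the difference changes by 1.1 kcal/mol at most; a lower member can be named at B3LYP-D3(BJ)/def2-SVP in 879 pairs: at B3LYP-D3(BJ)/def2-TZVP the same member is lower in 820, the other in none, and the call is too close in 59; this pair is part of that count. In the case of one more pair from this class, the difference at B3LYP-D3(BJ)/def2-SVP serves as the estimate at B3LYP-D3(BJ)/def2-TZVP, to within 1.1 kcal/mol eight times out of ten; the lower member stays the lower in 820 of 879 pairs that can be ranked; single reaction energies are shifted at least twice as much, 3.6 kcal/mol against 0.5 kcal/mol in the median; what is measured is the change of level, not the error of either level. This pair: a change of 0.5 kcal/mol in the difference, within the 1.1 kcal/mol that covers eight pairs in ten; at B3LYP-D3(BJ)/def2-SVP as at B3LYP-D3(BJ)/def2-TZVP, the lower reaction energy belongs to the cyanomethyl member.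

How often such an estimate holds was counted on some computed cases of the class; for further cases it may hold less often.

With the geometries unchanged, a better level, ωB97M-V/def2-TZVP, gives reaction energies of -41.4 kcal/mol for the methyl member and -50.8 kcal/mol for the cyanomethyl member.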